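In `CC[N:7]=[N+:1]=[N-:4].C[C:9]#[C:5]c1ncco1>>CC[n:7]1[n:1][n:4][c:5](-c2ncco2)[c:9]1C`, the bonds that have to be made are N7-C9 and N4-C5. The step drawn here, read from left to right, is a 1,3-dipolar cycloaddition of an azide to an alkyne. The azide `CC[N:7]=[N+:1]=[N-:4]` is a chain of three nitrogens, with an ethyl group on N7, the formal positive charge on the central N1 and the formal negative charge on the terminal N4. The alkyne `C[C:9]#[C:5]c1ncco1` has different groups at the two ends of its triple bond C9-C5: C9 bears a methyl group, and C5 bears an oxazole ring, attached through the ring carbon that lies between the ring oxygen and the ring nitrogen. The drawing pairs the ethyl-bearing N7 with the methyl-bearing C9, and the terminal N4 with the oxazole-bearing C5. New in the product `CC[n:7]1[n:1][n:4][c:5](-c2ncco2)[c:9]1C` is a five-membered triazole ring, closed by N7-C9 and N4-C5, in which N7 bears the ethyl group, C9 the methyl group and C5 the oxazole ring. The product is drawn with no formal charges. Barriers from the complex of the two partners, in electronic energy, in the gas phase, on geometries optimised at B3LYP-D3(BJ)/def2-SVP. From M06-2X/def2-TZVP to ωB97M-V/def2-TZVP this step's barrier goes from 26.2 kcal/mol to 24.2 kcal/mol: by -2.0 kcal/mol. The class's own record, 34 steps computed alike: a median move of -2.3 kcal/mol, eight of ten from -2.7 kcal/mol to -1.9 kcal/mol: this step lies inside that span. Add the class's median to a barrier at M06-2X/def2-TZVP: in eight of ten or more of these steps the sum lay within 0.4 kcal/mol of the barrier at ωB97M-V/def2-TZVP; on a next step of the class allow for as much. This step's own barriers, 26.2 kcal/mol at M06-2X/def2-TZVP and 24.2 kcal/mol at ωB97M-V/def2-TZVP, differ by 2.0 kcal/mol; the sum with the median, 23.9 kcal/mol, is 0.3 kcal/mol off, within the allowance. The 34 steps counted include this step.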